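`C[N:1]=[C:2]=Nc1cccc(F)c1.C[C:7](=[O:3])[OH:8]`

Two bonds have to be made, N1-H8 and C2-O3, and one has to be broken, O8-H8, in `C[N:1]=[C:2]=Nc1cccc(F)c1.C[C:7](=[O:3])[OH:8]>>C[NH:1]/[C:2](=N/c1cccc(F)c1)[O:3][C:7](C)=[O:8]`. The step drawn here, read from left to right, is an addition of a carboxylic acid to a carbodiimide over a ring of six, giving the O-acylisourea.

The left side holds two molecules. One is the carbodiimide, whose central carbon C2 is doubly bonded to two nitrogens: N1, which carries a methyl group, and a second nitrogen, which carries a phenyl ring with a fluorine meta to that nitrogen. The other is acetic acid, in which C7 bears a methyl group, the carbonyl oxygen O3 and the hydroxyl oxygen O8, with H8 on O8. The right side holds one molecule, which contains every atom of both partners.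

H8 passes from O8 to N1, and N1 then carries its methyl group, the former H8 and C2. The oxygen that bonds to C2 is O3, the carbonyl oxygen of the acid, and the oxygen that gave up H8 stays on C7 alone. At C7 the two oxygens exchange their roles: C7-O8 rises to a double bond and O3-C7 drops to a single bond, with O3 now the bridge between C2 and C7. N1-C2 drops to a single bond as well. In the product C2 has three neighbours: N1 and O3, each through a single bond, and the nitrogen bearing the aromatic ring, through a double bond.

The geometries come from B3LYP-D3(BJ)/def2-SVP and stay the same at both levels; the energies are electronic, in the gas phase; each reaction energy is taken between the separate, relaxed molecules of the two sides. For this step the calculation gives a reaction energy of -21.5 kcal/mol at B3LYP-D3(BJ)/def2-SVP and of -19.3 kcal/mol at ωB97M-V/def2-TZVP: a shift of +2.2 kcal/mol. Over 49 counted steps of this class, the median shift is +2.3 kcal/mol, with eight of ten between +2.0 kcal/mol and +3.1 kcal/mol; this step is among those counted and lies inside that span. Given a further step of the class, the estimate of the reaction energy at ωB97M-V/def2-TZVP is the value at B3LYP-D3(BJ)/def2-SVP plus 2.3 kcal/mol, with a margin of 0.8 kcal/mol, as far as that span reaches from the median; it is the shift's spread that the margin measures: how near either level comes to the true value is another matter. On this step: -21.5 kcal/mol plus 2.3 kcal/mol gives -19.2 kcal/mol; the value computed at ωB97M-V/def2-TZVP is -19.3 kcal/mol; the difference, 0.1 kcal/mol, is inside the margin.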